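The two reactants are `C[S-:8]` and `C1CC[CH:4]([Br:2])C1`. In the anion, the sulfur S8 carries the formal negative charge and one methyl group, nothing else. In the other partner, C4 is a member of a five-membered carbon ring. It bears the bromine Br2 and one hydrogen, and its two remaining neighbours are ring methylene groups.

The products are `C[S:8][CH:4]1CCCC1` and `[Br-:2]`. Reading one side against the other, S8-C4 forms and C4-Br2 breaks. The ring and the methyl group on sulfur are drawn the same on both sides, and the formal negative charge ends on bromine.

That leaves several things open. Does the exchange at C4 run through an intermediate or in one go? Where on the way does the top of the energy profile lie, and how high is it? How far has each of the two bonds come at that point?

On the shape of the profile the calculation is plain: the path has a single stage.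

Before any bond order is quoted, a word on its meaning: by bond order is meant the Wiberg bond order in the IAO basis. The energies need a convention as well: unless something else is named, an energy here is an electronic energy at B3LYP-D3(BJ)/ma-def2-SVP (with p functions on hydrogen) in a conductor-like polarizable continuum model of acetonitrile, and a barrier is counted from the complex of the two partners; the geometries were optimised in that medium too.

Now for the position of the top. Along the computed profile, the transition state comes at 32% of the stretch of the path in which the bonds change. Weighed against the whole change, judged by how far the bond changes have come, the transition state is early.

What do the two contacts at C4 look like there, the one to sulfur and the one to bromine? In the optimised structures along the path, 32% into the stretch of the path in which the bonds change, the electronic energy at B3LYP-D3(BJ)/ma-def2-SVP (with p functions on hydrogen) in a conductor-like polarizable continuum model of acetonitrile stands at 10.3 kcal/mol above the complex of the two partners; S8-C4 is 2.93 Å long (bond order 0.25), C4-Br2 is 2.52 Å long (0.47).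

This energy is the height of the step, which comes out as a 10.3 kcal/mol barrier in electronic energy above the complex of the two partners at B3LYP-D3(BJ)/ma-def2-SVP (with p functions on hydrogen) in a conductor-like polarizable continuum model of acetonitrile. A second functional on the same geometries yields a 14.5 kcal/mol barrier in electronic energy above the complex of the two partners at ωB97M-V/def2-TZVP//B3LYP-D3(BJ)/ma-def2-SVP (with p functions on hydrogen) in a conductor-like polarizable continuum model of acetonitrile.

How does each bond move through its own change? For the bond to bromine, C4-Br2 reaches half of its change at 33% of the stretch of the path in which the bonds change. For the bond to sulfur, S8-C4 reaches half of its change at 51% of that stretch.

What remains is the product end of the stretch. The things to look at there are the distance from C4 to the departing bromide, the length of the contact to sulfur in the thioether, and where the energy stands relative to the starting complex. Near the end of the path, 98% into the stretch of the path in which the bonds change, the electronic energy at B3LYP-D3(BJ)/ma-def2-SVP (with p functions on hydrogen) in a conductor-like polarizable continuum model of acetonitrile stands at 18.1 kcal/mol below the complex of the two partners; S8-C4 is 2.14 Å long (bond order 0.89), C4-Br2 is 3.17 Å long (0.02).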